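We have two neighbouring ring carbons to look at in `c1cc(F)c2c(c(=O)[c:5]([cH:7]n2Cc2ccc(cc2)-c2ccncc2)C(=O)O)c1.[CH3:6]>>[C@@H:7]1([C:5](C(c2c(N1Cc1ccc(-c3ccncc3)cc1)c(F)ccc2)=O)C(=O)O)[CH3:6]`. C5 carries the carboxylic acid group, and its other ring neighbour is the ketone carbon. C7 carries one hydrogen and is bonded to the ring nitrogen. That nitrogen bears a methylene group linked to a benzene ring, and this benzene ring carries a pyridine ring. The fluorine stands on the fused benzene ring, next to the carbon that bears the nitrogen. The incoming partner is the methyl radical, whose carbon is C6.

What happens here is an attack of a small carbon radical at a carbon of a six-membered aromatic ring.

One bond forms, C7-C6, and no drawn bond breaks. C5-C7 becomes single, and the product has its unpaired electron on C5. So we have two questions about the saddle point. How close is C6 to C7 there, and how long is the ring bond between C5 and C7?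

The saddle point shows a C7-C6 separation of 2.16 Å at the transition state, beside C5-C7 of length 1.39 Å in the transition state. To place that ring bond, we set two more pictures next to it: a C5-C7 distance of 1.36 Å at the start of the path and a C5-C7 distance of 1.49 Å at the product end of the path. On the methyl side, the matching picture has a C7-C6 separation of 1.54 Å at the path's end.

Now for the energies. How large is the barrier, and how do the two sides of the step compare? Before any energy, we fix the setting: gas-phase electronic energy, with barriers counted from the separated molecules.

OrbMol v2 (a neural network potential) gave both energies and geometries.

For the climb, the calculation shows a barrier that comes to 5.3 kcal/mol. For the two sides of the step, we have a reaction energy of -17.7 kcal/mol between the separated, relaxed molecules of both sides. The path started from a single initial conformer. The potential imitates ωB97M-V in def2-TZVPD. To agree with DFT on like steps, the energy of the separated reactants was raised by four tenths of a kcal/mol.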